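How does this open chain close into a ring, and how high is the step?

Start with the groups, as the drawing shows them: `C/[C:2](=[N:3]\C1CC1)[N-:8][N+:9]#[C:4]c1cccnc1>>C[c:2]1[n:3](C2CC2)[c:4](-c2cccnc2)[n:9][n:8]1`. C2 carries a methyl group and is joined to both N3 and N8. N3 carries a cyclopropyl group. At the other end of the chain, C4 carries a pyridine ring and is joined to N9, which in turn is joined to N8. Formally, N8 bears the negative charge and N9 the positive one. The step drawn here, read from left to right, is a ring closure of an N-imidoyl nitrile imine to a 4H-1,2,4-triazole.

The product holds a five-membered ring with three nitrogen atoms. Closing it takes one new bond: C4-N3 forms. In the ring as drawn, N8-C2 gains double-bond character and C2-N3 drops to a single bond. C4-N9, a triple bond on the left of the drawing, is a ring bond on the right.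

That leaves several questions open. What charges do the two atoms that meet carry? How far apart are they at the top of the path, and how much of the new bond exists there? What has happened to the neighbouring bonds by then? One convention before the answers: charges are IAO charges and bond orders are Wiberg bond orders in the IAO basis, at B3LYP-D3(BJ)/def2-SVP.

Take the charges of the two atoms first. The calculation has a charge of -0.36 e on N3 at the reactant end of the path and a charge of 0.08 e on C4. Next come a charge of -0.33 e on N3 at the transition state and a charge of 0.13 e on C4.

Now the distance between them. The forming bond appears as C4-N3 measuring 2.44 Å, and the finished ring has C4-N3 measuring 1.39 Å at the product end of the path. How much bonding is present at the top? The computed structure has C4-N3 with a bond order of 0.20 at the transition state. C4-N3 stands at 13% of its change in bond order. Along the chain, the same structure has C4-N9 with a bond order of 2.16, N8-C2 with a bond order of 1.15 and C2-N3 with a bond order of 1.69.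

Where between reactant and product does this point lie? The transition state is early.

How high is the climb to it? For the energies, energies are given in free energy (harmonic, 1 M) at ωB97M-V/def2-TZVP//B3LYP-D3(BJ)/def2-SVP in the gas phase and a barrier is counted from the minimum at the reactant end of the path, unless something else is named. The calculation gives a barrier of 5.3 kcal/mol at ωB97M-V/def2-TZVP//B3LYP-D3(BJ)/def2-SVP in the gas phase, in free energy (harmonic, 1 M), above the minimum at the reactant end of the path.

And where does the step end? Computed from end to end, the step comes out with a -53.0 kcal/mol reaction energy at ωB97M-V/def2-TZVP//B3LYP-D3(BJ)/def2-SVP in the gas phase, in free energy (harmonic, 1 M), between the minima at the two ends of the path.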